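Let me start with the bonds. The reactant is `C[C@]1(C#N)[NH:1][CH2:2]1`. It is a ring of three atoms: N1, C2 and a carbon that carries a methyl group and a cyano group. H2 sits on C2. In the product `C[C@]1(C#N)[NH2+:1][CH-:2]1` the same hydrogen sits on N1. So C2-H2 breaks and N1-H2 forms. N1 is drawn with a positive formal charge in the product, C2 with a negative one. N1 and C2 are direct neighbours, so the hydrogen moves from one atom to the atom next door. At the transition state the reacting atoms form a ring of three atoms: N1, C2 and H2.

Now I ask: which other reactions change the same two bonds, and what can they tell me about this barrier before I look at it?

The members of the class share this much: N1-H2 forms, and C2-H2 breaks, from one reactant molecule, in the data set of Grambow, Pattanaik and Green, computed anew at B3LYP-D3(BJ)/def2-SVP. Nothing else is shared by rule. The numbers of the class are counted over 52 of the reactions of this class from the data set of Grambow, Pattanaik and Green that we have computed anew, drawn by lot, each with a path of our own that joins its two ends.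

I need an energy convention before I go on. I fix it once: what follows is electronic energy at ωB97M-V/def2-TZVP on geometries from B3LYP-D3(BJ)/def2-SVP in the gas phase wherever nothing else is named, with each barrier counted from the minimum at the reactant end of the path.

Where does the middle of the class lie? The anchor is a median barrier of the class of 75.6 kcal/mol in electronic energy above the minimum at the reactant end of the path. That number is a median; it is not this reaction's barrier. How wide is the spread around it? At one end the count gives a 10th-percentile barrier of the class of 64.9 kcal/mol. At the other end stands a 90th-percentile barrier of the class of 88.3 kcal/mol. What do the products cost? The class has a median reaction energy of the class of 51.0 kcal/mol in electronic energy.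

Next step: the estimate for my aziridine. I do not rebuild it; I take it as given. For this reaction, the class card's estimate of 75.8 kcal/mol for the barrier in electronic energy above the minimum at the reactant end of the path at ωB97M-V/def2-TZVP//B3LYP-D3(BJ)/def2-SVP in the gas phase, made without this reaction, came out 7.6 kcal/mol too high. How far does such an estimate stray over the counted reactions? The count yields a mean absolute error of 8.9 kcal/mol for the card's own estimate of the barrier in electronic energy (the median of the other members), each member left out in turn.

Now this reaction's own energies. For the hydrogen shift from C2 to N1 the calculation finds a barrier of 68.2 kcal/mol in electronic energy above the minimum at the reactant end of the path at ωB97M-V/def2-TZVP//B3LYP-D3(BJ)/def2-SVP in the gas phase. And the product with its two formal charges? The two ends of the path are separated by a reaction energy of 51.4 kcal/mol in electronic energy between the minima at the two ends of the path at ωB97M-V/def2-TZVP//B3LYP-D3(BJ)/def2-SVP in the gas phase. Where on the path does the top lie? Here the saddle point is central.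

The lengths remain. What does the class say about the two bonds to H2? Its transition states show a median N1-H2 length of 1.18 Å at the transition states of the class and a 10th-percentile C2-H2 length of 1.35 Å. I take the bond to nitrogen in my case. There, the class card's estimate of 1.18 Å for N1-H2 at the transition state, made without this reaction, came out 0.01 Å too long. Then the bond to carbon: the class card's estimate of 1.39 Å for C2-H2 at the transition state, made without this reaction, came out exactly right. I close with the geometry of my own case, where the optimised saddle point has lengths of 1.17 Å for N1-H2 and 1.39 Å for C2-H2 at the transition state.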